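`C[C:6](C)=[S+:1][O-:4].C[C:7]#[C:2]c1cccc(Cl)c1`

Two methyl groups sit on C6 of the sulfine `C[C:6](C)=[S+:1][O-:4]`, in which C6 is doubly bonded to S1 and S1 carries O4, with a formal positive charge on S1 and a formal negative charge on O4. The alkyne `C[C:7]#[C:2]c1cccc(Cl)c1` has a methyl group on C7 and, on C2, a phenyl ring bearing a chlorine atom in the meta position. The product side holds a single molecule, `C[C:6]1(C)[S:1][O:4][C:7](C)=[C:2]1c1cccc(Cl)c1`, a five-membered ring of C6, S1, O4, C7 and C2 with no formal charges. The step drawn here, read from left to right, is a 1,3-dipolar cycloaddition of a sulfine (a thiocarbonyl oxide) to an alkyne.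

The sulfine supplies the two ends C6 and O4, with S1 between them, and the alkyne supplies C2 and C7. The two alkyne carbons carry different groups, and two pairings of these ends can be drawn. In the pairing shown here, C6-C2 forms between the sulfine carbon with its two methyl groups and the alkyne carbon with the aryl ring. O4-C7 forms between the sulfine oxygen and the alkyne carbon with the methyl group. No bond breaks as drawn. C6-S1 drops to a single bond, and C2-C7, a triple bond in the alkyne, is a double bond in the product. In the product, C6 has four single bonds, to its two methyl groups, to S1 and to C2.

Reaction energies are differences between the separate, relaxed molecules of the two sides; all energies are electronic energies in the gas phase; the geometries come from B3LYP-D3(BJ)/def2-SVP and stay the same at both levels. At B3LYP-D3(BJ)/def2-SVP this step's reaction energy is -56.1 kcal/mol; at ωB97M-V/def2-TZVP it is -47.1 kcal/mol; that is a shift of +9.0 kcal/mol. For this class (679 counted steps), the shift has its median at +11.6 kcal/mol; +9.0 kcal/mol to +13.7 kcal/mol holds eight of ten; this step is among those counted and lies at the lower end of that span. On a further step of the class, the estimate of the reaction energy at ωB97M-V/def2-TZVP is the value at B3LYP-D3(BJ)/def2-SVP plus 11.6 kcal/mol, allowing 2.6 kcal/mol, as far as that span reaches from the median; that margin is on the change of level alone. Applied to this step, the rule turns -56.1 kcal/mol into -44.5 kcal/mol (plus 11.6 kcal/mol); the value computed at ωB97M-V/def2-TZVP is -47.1 kcal/mol; 2.6 kcal/mol apart, inside the margin.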